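Given `c12c(cn(Cc3c(C)c(c(C)cn3)OC)c1nc(N)n[c:6]2[Cl:5])-c1ccccc1.c1[n-:3]ccc1>>c1c(C)c(OC)c(C)c(n1)Cn1c2c(c(c1)-c1ccccc1)[c:6](-[n:3]1cccc1)nc(n2)N.[Cl-:5]`, the forecaster thought first of C6 and the ring nitrogen next to it. The step is an attack of an anionic nucleophile at an aromatic carbon that carries a halogen. In the reactants C6 carries Cl5, and N3 carries the negative charge of the pyrrolide. C6-N3 forms and C6-Cl5 breaks.

The forecaster reasoned that this ring nitrogen would make C6 a target for attack and could take up negative charge. It reasoned that the amino group and the fused five-membered ring would push electron density into the pyrimidine ring. That should leave C6 less activated than the same carbon in a plain chlorinated pyrimidine. The forecaster judged pyrrolide a moderate nucleophile because its charge should be spread over its ring. The forecaster assumed that chloride would be a good leaving group. The forecaster pictured one transition state in which the new bond would form while C6-Cl5 would begin to stretch.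

The two partners should lie well stabilised against each other before reaction, with pyrrolide close to the amino group or the polarised ring. Leaving that arrangement should cost energy, and disturbing the pyrimidine ring should cost more. The forecaster concluded that these costs and the deactivated ring would fix the height of the barrier. The forecaster reasoned that a weak nucleophile would have to bond substantially before chloride could depart. It expected C6-N3 to be clearly longer than a finished bond but well inside contact range. It expected C6-Cl5 to be stretched and partly cleaved at the transition state.

For the numbers that come next, the zero is the two partners' complex, with gas-phase electronic energy. Both energies and geometries were obtained with a neural network potential, OrbMol v2.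

The overall balance of the step is a reaction energy of -23.8 kcal/mol, from one end of the path to the other, with the products together as one complex. The climb itself comes to a 15.9 kcal/mol barrier. The blind forecast of 14.0 kcal/mol for the barrier lies 1.9 kcal/mol under the calculated value. The barrier counts from a single conformer and arrangement of the partners, and a lower one is not ruled out.

Now the new bond. The product has C6-N3 at 1.41 Å at the product end of the path, and the saddle point shows C6-N3 measuring 2.07 Å at the saddle. The forecast of 1.90 Å for C6-N3 is 0.17 Å shorter than the calculated value.

GFN2-xTB provided both the charges and the Wiberg bond orders. The saddle point has a bond order of 0.35 for C6-N3 at the saddle point and a bond order of 0.91 for C6-Cl5.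

On the chlorine side, the reactant has a C6-Cl5 length of 1.74 Å at the reactant end, and the saddle point shows C6-Cl5 of length 1.77 Å at the transition state. The guess of 2.10 Å for C6-Cl5 is 0.33 Å longer than the calculated value. The potential was built to copy ωB97M-V in def2-TZVPD. To agree with DFT on steps of this kind, the energy of the saddle point was lowered by three tenths of a kcal/mol.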